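`CC(C)O/[CH:5]=[CH:4]\[CH2:6][O:2][C:8]#[N:7]>>CC(C)O[C@@H:5]([CH:4]=[CH2:6])[N:7]=[C:8]=[O:2]`

`FC(F)(F)c1cccc(/[CH:5]=[CH:4]\[CH2:6][O:2][C:8]#[N:7])c1>>FC(F)(F)c1cccc([C@@H:5]([N:7]=[C:8]=[O:2])[CH:4]=[CH2:6])c1`

The two reactions shown share their class: either one, taken from left to right as drawn, is a [3,3]-sigmatropic rearrangement of an allylic cyanate or thiocyanate to an isocyanate or isothiocyanate.

The single change between the two structures is the group on C5: an isopropoxy group in the isopropoxy member, a 3-(trifluoromethyl)phenyl group in the 3-(trifluoromethyl)phenyl member. Each left-hand side holds a chain of three carbons. C5 is double-bonded to C4, and C4 is joined to the methylene carbon C6. C6 carries O2, and O2 carries the cyano group, with C8 triple-bonded to N7. Each right-hand side is an isocyanate in which N7 stands on C5 and C6 is the methylene end of a terminal vinyl group. The drawn changes are the same in both members. A new bond N7-C5 forms, and O2-C6 breaks. C4-C5 drops to a single bond, and C6-C4 rises to a double bond. N7-C8 drops to a double bond, and C8-O2 rises to a double bond. On the right-hand side, C5 carries a hydrogen, C4, N7 and the changed group, and it is a stereocentre as drawn. The changed group sits directly on C5, an atom whose bonds change, on both sides of each reaction. The isopropoxy group is attached to C5 through its oxygen, the 3-(trifluoromethyl)phenyl group through a ring carbon. Within the latter, the trifluoromethyl group stands on the ring, further off from C5.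

Reactants and products keep their gas-phase structures, and the solvent model is applied to these in a single-point calculation; both reaction energies are defined alike: the difference between the reactant and the product, each at its lowest located minimum, with the left-hand side subtracted; two reaction energies within 1.0 kcal/mol of each other are too close to call; otherwise the more negative one is named as the lower; what is compared throughout is the electronic reaction energy at B3LYP-D3(BJ)/def2-SVP. The isopropoxy member has a reaction energy of -25.0 kcal/mol in the gas phase, the 3-(trifluoromethyl)phenyl member one of -28.0 kcal/mol: the 3-(trifluoromethyl)phenyl member is lower in reaction energy by 3.0 kcal/mol. Taken in a conductor-like polarizable continuum model of toluene, the reaction energy is -23.2 kcal/mol in the isopropoxy member's case and -25.8 kcal/mol in the 3-(trifluoromethyl)phenyl member's; the two differ by 2.6 kcal/mol, with the 3-(trifluoromethyl)phenyl member the lower. On paper, the 3-(trifluoromethyl)phenyl member's reaction forwards and the isopropoxy member's backwards add up to an exchange, whose energy is the 3-(trifluoromethyl)phenyl member's reaction energy less the isopropoxy member's. Putting the conductor-like model of toluene in place of the gas phase shifts the isopropoxy member's reaction energy by +1.8 kcal/mol and the 3-(trifluoromethyl)phenyl member's by +2.2 kcal/mol: the difference goes from -3.0 kcal/mol to -2.6 kcal/mol, a change of 0.4 kcal/mol. From 147 reactions of this class 205 pairs were formed and counted: the median shift of a reaction energy is 1.5 kcal/mol in size, the median change of a difference 0.2 kcal/mol; eight in ten differences change by 0.5 kcal/mol or less; a lower member can be named in the gas phase in 151 pairs: in the conductor-like model of toluene the same member is lower in 143, the other in none, and the call is too close in 8; this pair is part of that count. If a further pair from the class is to be judged, the difference in the gas phase is kept as the estimate in the conductor-like model of toluene, with 0.5 kcal/mol either way covering eight cases out of ten; the ranking is kept in 143 of 151 ranked pairs; single reaction energies are shifted at least twice as much, 1.5 kcal/mol against 0.2 kcal/mol in the median; the accuracy of the continuum model is not what these counts test. For this pair the rule is off by 0.4 kcal/mol, a miss within the 0.5 kcal/mol that covers eight pairs in ten; the ranking is the same both times: the 3-(trifluoromethyl)phenyl member lies lower in the gas phase and in the conductor-like model of toluene.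

How often such an estimate holds was counted on some computed cases of the class; for further cases it may hold less often.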